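Take the two partners as they are drawn, and read them atom by atom with me. In `COC(=O)[N-:1][N+:6](C)=[CH2:5]` you have a chain of three atoms: N1, N6 and C5. N1 carries the formal negative charge and bears a methoxycarbonyl group. N6, next to it, carries the formal positive charge and bears a methyl group. C5 is a methylene end, joined to N6 by a double bond. Now turn to `FC(F)(F)C[C:3]#[CH:4]`. Its triple bond runs between C3 and C4. C4 is the terminal carbon and bears one hydrogen. C3 bears a methylene group, and that methylene leads on to a trifluoromethyl group.

Now write the whole step out: `COC(=O)[N-:1][N+:6](C)=[CH2:5].FC(F)(F)C[C:3]#[CH:4]>>COC(=O)[N:1]1[N:6](C)[CH2:5][C:3](CC(F)(F)F)=[CH:4]1`. As drawn, from left to right, this step is a 1,3-dipolar cycloaddition of an azomethine imine to an alkyne.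

Compare the two sides of the arrow and you can list what changes. Two bonds form: C5-C3 forms, joining the methylene end to the carbon with the side chain, and N1-C4 forms, joining the negative nitrogen to the terminal carbon. C5-N6 drops to a single bond. C3-C4, a triple bond on the left, stands as a double bond on the right. N1 keeps its methoxycarbonyl group and N6 its methyl group. The product, `COC(=O)N1C=C(CC(F)(F)F)CN1C`, holds a five-membered ring.

You need two conventions for the path. From here on, the level is B3LYP-D3(BJ)/def2-SVP in the gas phase, the energies are given in electronic energy and a barrier is counted from the complex of the two partners, unless something else is named. In the same way, bond orders are Wiberg bond orders in the IAO basis and charges are IAO charges.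

Now follow the path from the reactant end. Keep your eye on two pairs of atoms, C5 with C3 and N1 with C4. In the calculation, once 2% of the stretch of the path in which the bonds change lies behind, the electronic energy at B3LYP-D3(BJ)/def2-SVP in the gas phase has come to 5.2 kcal/mol above the complex of the two partners; C5-C3 measures 2.82 Å (bond order 0.05), N1-C4 measures 2.52 Å (0.07).

Where does the transition state lie? The transition state is reached at 36% of the stretch of the path in which the bonds change. Look again at C5-C3 and N1-C4. On the computed path, once 36% of the stretch of the path in which the bonds change lies behind, the electronic energy at B3LYP-D3(BJ)/def2-SVP in the gas phase has come to 10.0 kcal/mol above the complex of the two partners; C5-C3 measures 2.35 Å (bond order 0.26), N1-C4 measures 2.20 Å (0.27).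

How high is the barrier? The calculation finds a barrier that comes to 10.0 kcal/mol above the complex of the two partners, in electronic energy at B3LYP-D3(BJ)/def2-SVP in the gas phase. Beside it stands a barrier that comes to 13.0 kcal/mol above the complex of the two partners, in electronic energy at ωB97M-V/def2-TZVP//B3LYP-D3(BJ)/def2-SVP in the gas phase.

How far have the forming bonds come at the transition state? At the transition state the two forming bonds stand, on average, at 25% of their change in bond order; under 40% counts as early and over 60% as late, so it is early; the per cent of the stretch measures something else, the place on the way. What shape does the path take? The path runs in one stage.

The point at 36% of the stretch of the path in which the bonds change is not the path's end: its energy stands 70.6 kcal/mol above the minimum at the product end of the path. Over the path the calculation finds a reaction energy that comes to -60.6 kcal/mol between the minima at the two ends of the path, in electronic energy at B3LYP-D3(BJ)/def2-SVP in the gas phase.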